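`Clc1cccc([N:9]=[N+:5]=[N-:1])c1.C[C:3]1=[CH:2]C1`

Student: When this azide adds across the cyclopropene double bond, how do I follow what the two new bonds are doing along the way?

Start with the ring in which everything happens. The reacting atoms are N1, N5 and N9 of the azide and C2 and C3 of the alkene, and at the transition state they form a ring of five atoms. The azide is `Clc1cccc([N:9]=[N+:5]=[N-:1])c1`. N9 is the nitrogen attached to the chlorophenyl ring, N5 is the central nitrogen with the formal positive charge, and N1 is the terminal nitrogen with the formal negative charge. The alkene is `C[C:3]1=[CH:2]C1`, a three-membered carbon ring in which C3 carries the methyl group and C2 carries a hydrogen. The product is `C[C@@:3]12C[C@@H:2]1[N:1]=[N:5][N:9]2c1cccc(Cl)c1`.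

Read the changes off these drawings. N9-C3 forms, and N1-C2 forms. C3-C2 drops to a single bond, and N9-N5 drops to a single bond. The cyclopropane ring stays in place and shares the C3 and C2 edge with the new five-membered ring.

That leaves several things open. Where do the atoms stand at the start of the stretch in which the bonds change? Where on that stretch does the transition state lie? How high is the barrier? How far along does each new bond reach the midpoint of its change?

Two conventions are needed for the walk. On the bonding measures, the bond orders are of Wiberg's kind, in the IAO basis and the charges are IAO charges. On the energies, what follows is electronic energy at B3LYP-D3(BJ)/def2-SVP in the gas phase wherever nothing else is named, with each barrier counted from the complex of the two partners.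

Begin at the reactant end and look at the two gaps between nitrogen and carbon. In the calculation, at 2% of the stretch of the path in which the bonds change the electronic energy at B3LYP-D3(BJ)/def2-SVP in the gas phase is 9.9 kcal/mol above the complex of the two partners, with N9-C3 at 2.58 Å (bond order 0.05), N1-C2 at 2.55 Å (0.06).

Next, look for the top of the path. According to the computed path, the transition state lies at 30% of the stretch of the path in which the bonds change. Judged by how far the bond changes have come, the transition state is early. The energy at that top corresponds to a 15.6 kcal/mol barrier in electronic energy above the complex of the two partners at B3LYP-D3(BJ)/def2-SVP in the gas phase. A single-point energy on the same geometry yields a 20.1 kcal/mol barrier in electronic energy above the complex of the two partners at ωB97M-V/def2-TZVP//B3LYP-D3(BJ)/def2-SVP in the gas phase.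

Is there any stop between the two ends? On this, the path has a single stage.

Now move to the middle of the stretch and look again at the same two nitrogen-carbon contacts. There, at 50% of the stretch of the path in which the bonds change the electronic energy at B3LYP-D3(BJ)/def2-SVP in the gas phase is 10.6 kcal/mol above the complex of the two partners, with N9-C3 at 2.15 Å (bond order 0.41), N1-C2 at 1.93 Å (0.59).

Finally, ask of each new bond where its own midpoint lies. For the bond at the methyl-bearing carbon, N9-C3 reaches half of its change at 57% of the stretch of the path in which the bonds change. For the bond at the carbon bearing hydrogen, N1-C2 reaches half of its change at 46% of that stretch.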